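Question: follow the shift of the methoxy oxygen in `C=[C:7]([C:3]#[C:2][NH2:8])[O:6]C` along its computed path to `C=[C:7]=[C:3]([C-:2]=[NH2+:8])[O:6]C`, and say where the transition state lies, in what sequence the bonds to oxygen change, and how high the barrier is.

Answer. The structures come first. In the reactant C7 is one end of a terminal double bond, the other end being an unlabelled methylene group. C7 also carries the methoxy oxygen O6 and the alkyne carbon C3. C3 is triply bonded to C2, and C2 bears the amino nitrogen N8. In the product O6, still holding its methyl group, stands on C3. C7 is now the middle carbon of an allene, doubly bonded to the methylene group on one side and to C3 on the other. C2 is drawn with a negative formal charge and N8 with a positive one, the two joined by a double bond.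

From this the bond changes can be listed. O6-C3 forms. C7-O6 breaks. C7-C3 rises to a double bond, and N8-C2 rises to a double bond as well. C3-C2 drops to a single bond. O6, C7 and C3 close a ring of three atoms at the transition state, while C2 and N8 stand outside that ring.

Three things are open. Where on the path does the transition state lie? Do the two bonds to O6 change together or one after the other? How high is the barrier?

Two conventions are needed for what comes next: the charges are IAO charges and the bond orders are of Wiberg's kind, in the IAO basis, and what follows is electronic energy at B3LYP-D3(BJ)/def2-SVP in the gas phase wherever nothing else is named, with each barrier counted from the minimum at the reactant end of the path.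

The place to look at the start of the path is O6 and its distances to C7 and C3: at 1% of the stretch of the path in which the bonds change the electronic energy at B3LYP-D3(BJ)/def2-SVP in the gas phase is 21.6 kcal/mol above the minimum at the reactant end of the path, with O6-C3 at 2.17 Å (bond order 0.05), C7-O6 at 1.43 Å (0.95).

The next thing to ask is the sequence of the two bonds to oxygen. The calculation finds that along the path O6-C3 lags behind C7-O6. Each bond has its own midpoint: C7-O6 is half changed at 48% of the stretch of the path in which the bonds change, whereas O6-C3 is half changed at 68% of that stretch.

As for the saddle point, the transition state lies at 61% of that stretch. The same two distances are worth reading at the top, where at 61% of the stretch of the path in which the bonds change the electronic energy at B3LYP-D3(BJ)/def2-SVP in the gas phase is 75.3 kcal/mol above the minimum at the reactant end of the path, with O6-C3 at 1.84 Å (bond order 0.41), C7-O6 at 1.96 Å (0.34).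

The climb to this point is a 75.3 kcal/mol barrier in electronic energy above the minimum at the reactant end of the path at B3LYP-D3(BJ)/def2-SVP in the gas phase. With the second functional on the same geometries the result is an 80.3 kcal/mol barrier in electronic energy above the minimum at the reactant end of the path at ωB97M-V/def2-TZVP//B3LYP-D3(BJ)/def2-SVP in the gas phase.

What remains is the product end, where the question is how O6 stands toward its new partner C3 and its old partner C7: at 96% of the stretch of the path in which the bonds change the electronic energy at B3LYP-D3(BJ)/def2-SVP in the gas phase is 50.4 kcal/mol above the minimum at the reactant end of the path, with O6-C3 at 1.54 Å (bond order 0.82), C7-O6 at 2.15 Å (0.06).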